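Two bonds have to break in `COC(=O)[C@H:8]1[CH2:7][C@@H:3]2[CH:9]=[CH:1][C@H:10]1[CH:4]=[CH:5]2>>COC(=O)[CH:8]=[CH2:7].[cH:3]1[cH:9][cH:1][cH:10][cH:4][cH:5]1`: C3-C7 and C10-C8. Read off the labelled structure, C3 and C10 are the two bridgehead carbons, joined by three bridges of two carbons each: C7 and C8, with the ester group on C8; C9 and C1; and C5 and C4. C8-C7 rises to a double bond. C3-C9, C3-C5, C1-C10 and C10-C4 gain double-bond character. The atoms C3, C9, C1, C10, C4 and C5 already make up a ring of six as drawn, and that ring leaves as the arene. As drawn, from left to right, this step is a retro-Diels-Alder loss of an alkene from a bicyclooctadiene to an arene.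

The saddle point and the minima on both sides were optimised at B3LYP-D3(BJ)/def2-SVP in the gas phase, and every other level in this discussion is a single point on those geometries. Two questions stay open. How high is the barrier of this one saddle point, and how far does that number differ from level to level? What energy lies between the two sides of the step at each level?

Throughout, energies are given in electronic energy at B3LYP-D3(BJ)/def2-SVP in the gas phase, unless something else is named, and a barrier is counted from the reactant at its lowest located minimum. The level of the optimisation itself gives a 22.6 kcal/mol barrier in electronic energy above the reactant at its lowest located minimum at B3LYP-D3(BJ)/def2-SVP in the gas phase. The same functional with another basis set gives a 20.1 kcal/mol barrier in electronic energy above the reactant at its lowest located minimum at B3LYP-D3(BJ)/def2-TZVP//B3LYP-D3(BJ)/def2-SVP in the gas phase. A second functional on that basis set returns a 26.7 kcal/mol barrier in electronic energy above the reactant at its lowest located minimum at M06-2X/def2-TZVP//B3LYP-D3(BJ)/def2-SVP in the gas phase. A third functional, on the basis set of the optimisation, returns a 31.6 kcal/mol barrier in electronic energy above the reactant at its lowest located minimum at ωB97X-D/def2-SVP//B3LYP-D3(BJ)/def2-SVP in the gas phase.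

The second question takes the levels in the same sequence. The level of the optimisation yields a reaction energy in electronic energy between the separate, relaxed molecules of the two sides at B3LYP-D3(BJ)/def2-SVP in the gas phase that comes to -5.9 kcal/mol. Next stands a reaction energy in electronic energy between the separate, relaxed molecules of the two sides at B3LYP-D3(BJ)/def2-TZVP//B3LYP-D3(BJ)/def2-SVP in the gas phase that comes to -12.4 kcal/mol. Then comes a reaction energy in electronic energy between the separate, relaxed molecules of the two sides at M06-2X/def2-TZVP//B3LYP-D3(BJ)/def2-SVP in the gas phase that comes to -4.7 kcal/mol. The series closes with a reaction energy in electronic energy between the separate, relaxed molecules of the two sides at ωB97X-D/def2-SVP//B3LYP-D3(BJ)/def2-SVP in the gas phase that comes to 1.4 kcal/mol.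

What remains is the size of each shift of the barrier, measured from the level of the optimisation. For the single point with the same functional, in electronic energy in the gas phase, the change from B3LYP-D3(BJ)/def2-SVP to B3LYP-D3(BJ)/def2-TZVP//B3LYP-D3(BJ)/def2-SVP lowers the barrier, counted from the reactant at its lowest located minimum, by 2.5 kcal/mol. For the second functional, in electronic energy in the gas phase, the change from B3LYP-D3(BJ)/def2-SVP to M06-2X/def2-TZVP//B3LYP-D3(BJ)/def2-SVP raises the barrier, counted from the reactant at its lowest located minimum, by 4.1 kcal/mol. For the third, in electronic energy in the gas phase, the change from B3LYP-D3(BJ)/def2-SVP to ωB97X-D/def2-SVP//B3LYP-D3(BJ)/def2-SVP raises the barrier, counted from the reactant at its lowest located minimum, by 9.0 kcal/mol.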